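`F[C:5]F.C[Si](C)(C)[CH:2]=[C:6](C)C>>C[Si](C)(C)[C@@H:2]1[C:5](F)(F)[C:6]1(C)C`

`F[C:5]F.C[C:6](C)=[CH:2]C=O>>C[C:6]1(C)[C:5](F)(F)[C@H:2]1C=O`

One class holds both reactions shown: taken from left to right as drawn, either one is an addition of a singlet carbene to an alkene (cyclopropanation).

The trimethylsilyl member and the formyl member have the same carbene on the left-hand side, C5 carrying two fluorine atoms, and the same alkene frame beside it: C6 bears two methyl groups and is doubly bonded to C2, which bears one hydrogen. The right-hand side of each member is one molecule with a three-membered ring. The ring atoms are C2, C5 and C6. The right-hand side has two new bonds, C5-C6 and C5-C2, which join the carbene carbon to both alkene carbons. C6-C2 drops to a single bond, so the second bond between these two atoms is what is gone; each pair of atoms bonded on the left-hand side stays bonded. The one group that is changed stands on C2: a silicon atom with three methyl groups in the trimethylsilyl member, and a carbon with a doubly bonded oxygen and a hydrogen in the formyl member. On both sides of each member, this group is attached directly to C2, an atom whose bonds change. On the right-hand side, C5 and C6 each lie two bonds from the group's attached atom.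

Reaction energies are ranked with their signs, the more negative being the lower, and not ranked at 1.0 kcal/mol or less apart; only the level changes; the reaction energies stay electronic and in the gas phase; one definition serves both members: right-hand side less left-hand side, taken between the separate, relaxed molecules of the two sides; the same structures, those optimised at B3LYP-D3(BJ)/def2-SVP, are used at both levels.

Taken at M06-2X/def2-TZVP, the reaction energy is -55.6 kcal/mol in the trimethylsilyl member's case and -50.4 kcal/mol in the formyl member's; the difference comes to 5.2 kcal/mol, and the lower value belongs to the trimethylsilyl member.

At ωB97M-V/def2-TZVP the reaction energy of the trimethylsilyl member is -52.2 kcal/mol and that of the formyl member -46.8 kcal/mol, so that the trimethylsilyl member lies 5.4 kcal/mol lower.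

The formyl member's reaction energy less the trimethylsilyl member's equals the energy of an exchange on paper, in which the formyl member's reaction runs forwards and the trimethylsilyl member's backwards.

From M06-2X/def2-TZVP to ωB97M-V/def2-TZVP, +3.4 kcal/mol is the shift of the trimethylsilyl member's reaction energy and +3.6 kcal/mol that of the formyl member's; that takes the difference from +5.2 kcal/mol to +5.4 kcal/mol: a change of 0.2 kcal/mol.

From 79 reactions of this class 108 pairs were formed and counted: a pair's difference changes by a median of 0.2 kcal/mol, against 2.8 kcal/mol for a reaction energy alone, both as sizes; in eight pairs out of ten the change is 0.5 kcal/mol or less; a lower member is named at M06-2X/def2-TZVP in 66 pairs; at ωB97M-V/def2-TZVP that member stays lower in 59, gives way in none, and the call is too close in 7; this pair is one of the pairs counted for the class.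

Given a further pair from this class, no correction is applied: the difference at M06-2X/def2-TZVP is taken over at ωB97M-V/def2-TZVP, and eight times out of ten that misses by 0.5 kcal/mol or less; in 59 of the 66 ranked pairs the lower member stays the same; for a single reaction energy the median shift is 2.8 kcal/mol: at least twice a difference's 0.2 kcal/mol; the counts compare one setting with the other and give no verdict on either level.

For this pair the rule is off by 0.2 kcal/mol, a miss within the 0.5 kcal/mol that covers eight pairs in ten; the trimethylsilyl member stays the lower member, at M06-2X/def2-TZVP and at ωB97M-V/def2-TZVP.

How often such an estimate holds was counted on some computed cases of the class; for further cases it may hold less often.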